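`C[C:7]1=[C:6]([N+](=O)[O-])[C:8](=[O:3])[C:4](=[O:9])[O:10]1>>C[C:7]([C:6]([N+](=O)[O-])=[C:8]=[O:3])=[O:10].[C-:4]#[O+:9]`

`C[C:7]1=[C:6](C(F)(F)F)[C:8](=[O:3])[C:4](=[O:9])[O:10]1>>C[C:7]([C:6](C(F)(F)F)=[C:8]=[O:3])=[O:10].[C-:4]#[O+:9]`

The two reactions shown share their class: either one, taken from left to right as drawn, is a loss of carbon monoxide from a furan-2,3-dione to an alpha-oxoketene.

The two structures differ at a single place: the group on C6 is a nitro group in the nitro member and a trifluoromethyl group in the trifluoromethyl member. The left-hand side of each reaction holds one molecule, a five-membered ring of O10, C7, C6, C8 and C4, with a methyl group on C7 and carbonyl oxygens O3 on C8 and O9 on C4. The right-hand side holds two molecules: carbon monoxide, made up of C4 and O9, and an open chain in which C6 links C7, now a ketone carbon bearing O10, to the ketene carbon C8. In both members O10-C4 and C4-C8 break, and C4 leaves the ring. No atoms become bonded that were unbonded on the left-hand side; the right-hand side has new multiple bonds instead. O10-C7 rises to a double bond, C8-C6 rises to a double bond, C6-C7 drops to a single bond, and C4-O9, drawn double on the left-hand side, is drawn triple on the right-hand side. On both sides the changed group stands directly on C6, an atom whose bonds change, and C6 is bonded to C8, the atom that loses C4.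

Right-hand side less left-hand side, taken between the separate, relaxed molecules of the two sides: that is either member's reaction energy; lower means further towards the negative; at 1.0 kcal/mol or less apart, two reaction energies are too close to call; structures are not part of the comparison: reactants and products are those of B3LYP-D3(BJ)/def2-SVP, and so are the harmonic frequencies; what is compared throughout is the reaction energy at B3LYP-D3(BJ)/def2-SVP in the gas phase; free energy is meant at 298.15 K, with each molecule as an ideal gas at 1 atm; one molecule ends as two in both reactions: translation and rotation are gained at the cost of vibration, a gain of entropy that the free energy counts and the electronic energy does not.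

The nitro member's reaction energy in electronic energy amounts to 19.5 kcal/mol, the trifluoromethyl member's to 21.5 kcal/mol; the nitro member's reaction energy is the lower of the two, by 2.0 kcal/mol.

In free energy the reaction energy of the nitro member is 6.1 kcal/mol and that of the trifluoromethyl member 6.7 kcal/mol; the two differ by 0.6 kcal/mol: too close to call.

The trifluoromethyl member's reaction energy less the nitro member's equals the energy of an exchange on paper, in which the trifluoromethyl member's reaction runs forwards and the nitro member's backwards.

The shifts from electronic energy to free energy are -13.4 kcal/mol (the nitro member) and -14.8 kcal/mol (the trifluoromethyl member); the difference was +2.0 kcal/mol and becomes +0.6 kcal/mol: a change of 1.4 kcal/mol.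

In this class, where 341 pairs of 235 reactions are counted, the median shift of a reaction energy is 15.7 kcal/mol in size, the median change of a difference 0.3 kcal/mol; eight in ten differences change by 0.6 kcal/mol or less; a lower member is named in electronic energy in 196 pairs; in free energy that member stays lower in 188, gives way in none, and the call is too close in 8; this pair is part of that count.

If the pair is a new one of this class, no correction is applied: the difference in electronic energy is taken over in free energy, and eight times out of ten that misses by 0.6 kcal/mol or less; in 188 of the 196 ranked pairs the lower member stays the same; for a single reaction energy the median shift is 15.7 kcal/mol, two times the difference's 0.3 kcal/mol or more; the accuracy of the harmonic treatment is not what these counts test.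

This pair: a change of 1.4 kcal/mol in the difference, outside the 0.6 kcal/mol that covers eight pairs in ten; the nitro member lies lower in electronic energy, while in free energy no lower member can be named.

How often such an estimate holds was counted on some computed cases of the class; for further cases it may hold less often.

On the same geometries the more reliable ωB97M-V/def2-TZVP gives electronic reaction energies of +12.1 kcal/mol for the nitro member and +13.9 kcal/mol for the trifluoromethyl member.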